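`FC(F)(F)[C:8]#[N+:7][O-:9].CSC1=CC(=O)[CH:1]=[CH:4]C1=O`

A ring of five reacting atoms, C8, N7, O9, C1 and C4, forms at the transition state of the reaction `FC(F)(F)[C:8]#[N+:7][O-:9].CSC1=CC(=O)[CH:1]=[CH:4]C1=O>>CSC1=CC(=O)[C@H:1]2[O:9][N:7]=[C:8](C(F)(F)F)[C@H:4]2C1=O`. As drawn, from left to right, this step is a 1,3-dipolar cycloaddition of a nitrile oxide to an alkene. In the nitrile oxide `FC(F)(F)[C:8]#[N+:7][O-:9]`, C8 carries the trifluoromethyl group and is drawn with a triple bond to N7. N7 bears a formal positive charge, and O9, bonded to N7 alone, bears a formal negative charge. The other molecule, `CSC1=CC(=O)[CH:1]=[CH:4]C1=O`, is built on a six-membered ring with two carbonyl groups. Its ring also holds two carbon-carbon double bonds. C1 and C4 are the two ends of one of them, each with one hydrogen and each bonded to a carbonyl carbon. The other double bond carries a methylthio group, on the ring carbon next to the carbonyl carbon that is bonded to C4.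

The structures call for two new bonds, C8-C4 and O9-C1. C4-C1 drops to a single bond. In the drawn product, `CSC1=CC(=O)[C@H:1]2[O:9][N:7]=[C:8](C(F)(F)F)[C@H:4]2C1=O`, C8-N7 is a double bond, O9 is bonded to both N7 and C1, and the trifluoromethyl group stands on C8. A new ring is fused there to the carbonyl-bearing ring at C1 and C4.

Unless something else is named, an energy here is an electronic energy at B3LYP-D3(BJ)/def2-SVP in the gas phase and a barrier is counted from the complex of the two partners. By bond order is meant the Wiberg bond order in the IAO basis, by charge the IAO charge. Following the path from the reactant end, the atoms to look at are C8 and C4 on one side, O9 and C1 on the other. Once 4% of the stretch of the path in which the bonds change lies behind, the electronic energy at B3LYP-D3(BJ)/def2-SVP in the gas phase has come to 6.9 kcal/mol above the complex of the two partners; C8-C4 measures 2.55 Å (bond order 0.06), O9-C1 measures 2.63 Å (0.05).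

Where does the transition state lie? The transition state comes at 34% of the stretch of the path in which the bonds change. How far have the two forming bonds come at that point? Early or late is judged here by the bond orders: on average the two forming bonds have come 27% of their way at the transition state (early under 40%, late over 60%), which makes it early; the place on the way, in per cent of the stretch, is a second measure. How high does it stand? The calculation gives a 12.4 kcal/mol barrier in electronic energy above the complex of the two partners at B3LYP-D3(BJ)/def2-SVP in the gas phase. Beside it stands a 15.2 kcal/mol barrier in electronic energy above the complex of the two partners at ωB97M-V/def2-TZVP//B3LYP-D3(BJ)/def2-SVP in the gas phase. The path has a single stage.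

Then attention returns to C8-C4 and O9-C1, the two new bonds. How long are they near the close of the stretch? Once 96% of the stretch of the path in which the bonds change lies behind, the electronic energy at B3LYP-D3(BJ)/def2-SVP in the gas phase has come to 24.5 kcal/mol below the complex of the two partners; C8-C4 measures 1.56 Å (bond order 0.93), O9-C1 measures 1.66 Å (0.79). From the point at 96% of that stretch the energy has 7.1 kcal/mol yet to fall to the minimum at the product end of the path. The step comes out with a -31.6 kcal/mol reaction energy in electronic energy between the minima at the two ends of the path at B3LYP-D3(BJ)/def2-SVP in the gas phase. This step's reaction energy is better taken from ωB97M-V/def2-TZVP, which on the same geometries gives -40.9 kcal/mol.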